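You have two bonds to find in this step, one to make and one to break: `C[C@:4](c1ccco1)([CH2:8][CH:9]=[CH2:3])[CH:6]=[CH2:2]>>C/[C:4](c1ccco1)=[CH:6]/[CH2:2][CH2:3][CH:9]=[CH2:8]`. The step drawn here, read from left to right, is a Cope rearrangement. Which two are they? C3-C2 forms and C8-C4 breaks.

Now look at what carries them. The reactant is a single molecule built around the quaternary carbon C4. What sits on C4? You find four different groups: a methyl group, a furan ring joined through the ring carbon next to its oxygen, a vinyl group made of C6 and C2, and an allyl group made of C8, C9 and C3. As drawn, C4 is a stereocentre. The two double bonds of the reactant are C6-C2 and C3-C9, and the chain running from C3 through C9, C8, C4 and C6 to C2 has six carbons. C2 and C3 are the methylene ends of that chain, and they are the pair that gets joined. C8 is the methylene group of the allyl arm, and it is the atom that parts from C4.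

What happens to the double bonds? C3-C9 drops to a single bond and C6-C2 drops to a single bond, while C9-C8 rises to a double bond and C4-C6 rises to a double bond. At the saddle point the reacting atoms form a ring of six atoms, in a chair. And the product? C8 is now the methylene end of a terminal alkene, C2 and C3 are linked methylene groups, and C4 bears the methyl group and the furan ring on its new double bond, with the methyl group and C2 on opposite sides of it.

Electronic energies in the gas phase, barriers from the reactant at its lowest located minimum; both levels on geometries from B3LYP-D3(BJ)/def2-SVP. 31.0 kcal/mol at B3LYP/def2-SVP, 28.0 kcal/mol at B3LYP-D3(BJ)/def2-SVP: this step's barrier moves by -3.0 kcal/mol between the two. Of its class 506 steps are computed alike: for them that move has a median of -2.6 kcal/mol, and eight of ten lie between -5.0 kcal/mol and -1.6 kcal/mol: this step lies inside that span. Add the class's median to a barrier at B3LYP/def2-SVP: in eight of ten or more of these steps the sum lay within 2.4 kcal/mol of the barrier at B3LYP-D3(BJ)/def2-SVP; on a next step of the class allow for as much. For this step too the sum came within the allowance: 28.4 kcal/mol, 0.4 kcal/mol from its barrier at B3LYP-D3(BJ)/def2-SVP. On the same geometries the more reliable ωB97M-V/def2-TZVP gives this step a barrier of 37.1 kcal/mol.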